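Which proton sits closer to its new oxygen at the transition state? I write the step down. `C(C)C1=C([C@H](c2cc(ccc2)O)NC(N1)=O)[C@@]([O-:2])(OCC(F)(F)F)[NH2+:3]CCC.[nH:5]1[c:1](cccc1)=[O:7]>>c1c([C@@H]2NC(=O)NC(=C2[C@]([NH:3]CCC)(OCC(F)(F)F)[OH:2])CC)cccc1O.[OH:7][c:1]1cccc[n:5]1`

The step is a proton relay by way of 2-pyridone which converts a zwitterionic tetrahedral adduct into the neutral one.

I read the left side. The substrate has one carbon carrying both O2 and N3. O2 bears the negative charge and N3 the positive one. N3 also carries H3 and a propyl group. That same carbon holds a trifluoroethoxy group and a ring carbon. The ring has six members. The pyridone is a six-membered ring too. In it, N5 carries H5, and O7 sits on C1 as a carbonyl oxygen.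

Now the bookkeeping. Two bonds form: O2-H5 and H3-O7. Two bonds break: N3-H3 and N5-H5. H5 leaves N5 for O2. H3 leaves N3 for O7. O7-C1 turns into a single bond. Both protons change partners in the same step. My open questions are plain. How long are these four bonds at the saddle point? How high does the barrier lie? Where does the energy stand for the products?

I fix the two old bonds in the reactant, where the computation yields an N3-H3 separation of 1.05 Å at the reactant end and N5-H5 at 1.05 Å in the path's first minimum. Now the saddle point, and my opening question. O2-H5 at the saddle, 1.15 Å, is shorter than H3-O7, 1.44 Å. I turn to the two bonds that break. N5-H5 at the saddle, 1.35 Å, is longer than N3-H3, 1.12 Å. In the product, the computed structure shows O2-H5 measuring 1.00 Å in the path's last minimum and H3-O7 at 1.00 Å at the path's product end.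

Lengths are one measure, and I want bond orders as well. Here the Wiberg bond orders come from GFN2-xTB. For H5, I note O2-H5 with a bond order of 0.51 at the saddle and N5-H5 with a bond order of 0.36. For H3, I note H3-O7 with a bond order of 0.23 and N3-H3 with a bond order of 0.65. The pyridone's carbonyl carbon has O7-C1 with a bond order of 1.38.

Now the energy. For this text, the zero is the starting minimum, with gas-phase electronic energy, unless noted; in that minimum the molecules form one complex. Both geometries and energies are those of OrbMol v2, a neural network potential. How high is the step? I get a 4.8 kcal/mol barrier. Where do the products stand? The step comes out with a reaction energy of -3.9 kcal/mol, between the two end minima, where the products remain together as one complex. The barrier is that of a single initial conformer. The potential aims to copy ωB97M-V in def2-TZVPD. The energy of the saddle point was lowered by three tenths of a kcal/mol, a shift fitted to DFT on steps of this kind.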